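In `O=[N+]([O-])c1cccc([C:9]#[N+:3][O-:8])c1` the carbon C9 carries a benzene ring with a nitro group meta to it, and C9 is joined to N3, which bears O8. In `C[C:5]#[C:1]Br` C5 carries a methyl group and C1 carries bromine. The step as drawn is `O=[N+]([O-])c1cccc([C:9]#[N+:3][O-:8])c1.C[C:5]#[C:1]Br>>C[c:5]1[c:9](-c2cccc([N+](=O)[O-])c2)[n:3][o:8][c:1]1Br`. As drawn, from left to right, this step is a 1,3-dipolar cycloaddition of a nitrile oxide to an alkyne. Two bonds form, C9-C5 and O8-C1. The product `C[c:5]1[c:9](-c2cccc([N+](=O)[O-])c2)[n:3][o:8][c:1]1Br` holds a ring of five atoms.

What should such a pair do? The forecaster reasoned that the nitro group would make the dipole more electrophilic at C9. It thought that the methyl group would make C5 somewhat more nucleophilic, which is probably mistaken, since a methyl group mainly does that for the far carbon of the triple bond, here C1. It reasoned that bromine on C1 would polarise the triple bond, and that this supposed match would shave a little off the barrier. The forecaster expected an internal, halogen-bearing alkyne to add a cost that would roughly cancel that gain. The forecaster reasoned that two pi bonds would be traded for two new sigma bonds. It expected a negative reaction energy from that trade and from the aromatic stabilisation of the new ring. It judged that bromine and methyl would change the reaction energy only marginally.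

How high is the saddle point? The level is ωB97M-V/def2-TZVP//B3LYP-D3(BJ)/def2-SVP in the gas phase, the energies are given in electronic energy and a barrier is counted from the separated molecules, unless something else is named. The climb comes to a barrier of 17.9 kcal/mol in electronic energy above the separated molecules at ωB97M-V/def2-TZVP//B3LYP-D3(BJ)/def2-SVP in the gas phase. The blind forecast of 13.0 kcal/mol for the barrier in electronic energy above the separated molecules at ωB97M-V/def2-TZVP//B3LYP-D3(BJ)/def2-SVP in the gas phase came out 4.9 kcal/mol too low.

What happens to that figure when the kind of energy changes? With zero-point energy the calculation arrives at a barrier of 18.4 kcal/mol in electronic energy with zero-point energy above the separated molecules at ωB97M-V/def2-TZVP//B3LYP-D3(BJ)/def2-SVP in the gas phase. Enthalpy brings a barrier of 18.2 kcal/mol in enthalpy above the separated molecules at ωB97M-V/def2-TZVP//B3LYP-D3(BJ)/def2-SVP in the gas phase. The free energy of activation is the gap in Gibbs free energy between the transition state and its reactants, the quantity that enters the rate constant. The harmonic treatment gives a barrier of 29.7 kcal/mol in free energy (harmonic, 1 atm) above the separated molecules at ωB97M-V/def2-TZVP//B3LYP-D3(BJ)/def2-SVP in the gas phase. Treating the low modes separately gives a barrier of 30.9 kcal/mol in free energy (low modes after Grimme, 1 atm) above the separated molecules at ωB97M-V/def2-TZVP//B3LYP-D3(BJ)/def2-SVP in the gas phase. A change of standard state brings a barrier of 27.8 kcal/mol in free energy (harmonic, 1 M) above the separated molecules at ωB97M-V/def2-TZVP//B3LYP-D3(BJ)/def2-SVP in the gas phase. For the low-mode treatment it brings a barrier of 29.0 kcal/mol in free energy (low modes after Grimme, 1 M) above the separated molecules at ωB97M-V/def2-TZVP//B3LYP-D3(BJ)/def2-SVP in the gas phase.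

Where does the count begin? Every barrier so far starts at the separated molecules. The minimum at the reactant end of the path is a second starting point, and from it the climb measures a barrier of 24.5 kcal/mol in electronic energy above the complex of the two partners at ωB97M-V/def2-TZVP//B3LYP-D3(BJ)/def2-SVP in the gas phase. Its free-energy value is a barrier of 25.9 kcal/mol in free energy (harmonic, 1 M) above the complex of the two partners at ωB97M-V/def2-TZVP//B3LYP-D3(BJ)/def2-SVP in the gas phase.

Where does the step lead? The calculation finds a -86.6 kcal/mol reaction energy in electronic energy between the separate, relaxed molecules of the two sides at ωB97M-V/def2-TZVP//B3LYP-D3(BJ)/def2-SVP in the gas phase. The blind forecast of -62.0 kcal/mol for the reaction energy in electronic energy between the separate, relaxed molecules of the two sides at ωB97M-V/def2-TZVP//B3LYP-D3(BJ)/def2-SVP in the gas phase came out 24.6 kcal/mol too high. The path closes with a -80.0 kcal/mol reaction energy in electronic energy between the minima at the two ends of the path at ωB97M-V/def2-TZVP//B3LYP-D3(BJ)/def2-SVP in the gas phase.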